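`CC(=O)[CH:1]=[N+:4]=[N-:8].FC(F)[C:7]#[CH:9]>>CC(=O)[C@H:1]1[N:4]=[N:8][C:7](C(F)F)=[CH:9]1`

`c1ccc([CH:1]=[N+:4]=[N-:8])cc1.FC(F)[C:7]#[CH:9]>>FC(F)[C:7]1=[CH:9][C@@H:1](c2ccccc2)[N:4]=[N:8]1`

Read from left to right, both reactions drawn here are of one class: each is a 1,3-dipolar cycloaddition of a diazo compound to an alkyne.

The alkyne is the same in both reactions: C7 and C9 are joined by a triple bond, with a difluoromethyl group on C7 and a hydrogen on C9. The diazo unit is shared as well. C1 carries one hydrogen and is doubly bonded to N4, which bears a formal positive charge; N4 is doubly bonded to the terminal N8, which bears a formal negative charge. Both reactions form the same two new bonds, C1-C9 and N8-C7. No bond breaks outright: C1-N4 drops to a single bond, and C9-C7 drops to a double bond. The one group that is changed stands on C1, an atom that gains a bond in the reaction. In the acetyl member this group is a carbonyl carbon bearing a methyl group; in the phenyl member it is a benzene ring attached through one of its carbons. Each product is a neutral five-membered ring, running C1, N4, N8, C7, C9, with a double bond between the two nitrogens and another between the two alkyne carbons. C1 is now a saturated ring carbon that holds one hydrogen and the acetyl or phenyl group.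

Which barrier is the lower is said only for gaps over 1.0 kcal/mol; each structure is the one optimised at B3LYP-D3(BJ)/def2-SVP, whatever the level of its energy; the barriers are told in electronic energy, in the gas phase; for either member a barrier is the height above the separated molecules. At B3LYP-D3(BJ)/def2-SVP the calculation gives 11.8 kcal/mol for the acetyl member and 9.5 kcal/mol for the phenyl member; the gap is 2.3 kcal/mol, and the lower barrier is the phenyl member's. The barriers at ωB97M-V/def2-TZVP are 15.1 kcal/mol for the acetyl member and 12.4 kcal/mol for the phenyl member, a gap of 2.7 kcal/mol with the phenyl member as the lower. The change from B3LYP-D3(BJ)/def2-SVP to ωB97M-V/def2-TZVP moves the acetyl member's barrier by +3.3 kcal/mol and the phenyl member's by +2.9 kcal/mol; the gap between the two, counted as the phenyl member's barrier less the acetyl member's, changes from -2.3 kcal/mol to -2.7 kcal/mol, by 0.4 kcal/mol. Taking the counted pairs of the class together, 327 pairs of 313 reactions, a single barrier moves by a median of 3.5 kcal/mol, the gap of a pair by a median of 0.4 kcal/mol, signs left aside; eight of ten gaps keep within 1.1 kcal/mol; where the gap is called at B3LYP-D3(BJ)/def2-SVP, in 226 pairs, the order holds at ωB97M-V/def2-TZVP in 209, turns in 4 and is too close to call in 13; this pair is one of those counted. For a further pair of this class, the gap at ωB97M-V/def2-TZVP is usually found within 1.1 kcal/mol of the gap at B3LYP-D3(BJ)/def2-SVP; a barrier by itself moves by 3.5 kcal/mol in the median, at least twice as far as a gap (0.4 kcal/mol); none of these numbers says how accurate either level is. Here the gap moves by 0.4 kcal/mol and so lies within the 1.1 kcal/mol that eight of ten keep; the order of the two holds, with the phenyl member the lower at B3LYP-D3(BJ)/def2-SVP as at ωB97M-V/def2-TZVP.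

How often such an estimate holds was counted on some computed cases of the class; for further cases it may hold less often.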